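`C/[N+:1]([CH2-:4])=[CH:2]/[C:5](C)=O.CS[C:8]#[CH:6]>>CS[C:8]1=[CH:6][CH2:4][N:1](C)[C@@H:2]1[C:5](C)=O`

`C=C/[CH:2]=[N+:1](/C)[CH2-:4].CS[C:8]#[CH:6]>>C=C[C@@H:2]1[N:1](C)[CH2:4][CH:6]=[C:8]1SC`

The pair shown is made of two reactions of a single class: from left to right as drawn, a 1,3-dipolar cycloaddition of an azomethine ylide to an alkyne each time.

The acetyl member and the vinyl member share one molecule of the left-hand side: a terminal alkyne whose C8 carries a methylthio group and whose C6 carries a hydrogen. The other molecule on the left is in each case an azomethine ylide. Its N1 bears a methyl group and a formal positive charge, is double-bonded to C2, and is joined to the methylene carbon C4, which bears a formal negative charge. The right-hand side of each member is one neutral molecule with a five-membered ring of N1, C2, C8, C6 and C4. That molecule has two bonds that the left-hand side has not: C2-C8 and C4-C6. No bond is gone outright. The triple bond C8-C6 drops to a double bond, the double bond between N1 and C2 is drawn single, and both formal charges are gone. The one changed group stands on C2: an acetyl group, attached through its carbonyl carbon C5, in the acetyl member, and a vinyl group in the vinyl member. On both sides of each reaction it is bonded directly to C2, an atom whose bonds change. On the left, C2 is the ylide carbon; on the right, it is the ring carbon bonded to N1 and C8.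

The four reaction energies are electronic energies, computed for the gas phase; lower means more negative or less positive, and a lower member is named only where the two differ by more than 1.0 kcal/mol; both reaction energies are defined alike: the difference between the separate, relaxed molecules of the two sides, with the left-hand side subtracted; the structures of reactants and products were optimised once, at B3LYP-D3(BJ)/def2-SVP, and both levels use them. The reaction energies at B3LYP/def2-SVP are -62.3 kcal/mol (the acetyl member) and -72.2 kcal/mol (the vinyl member), so that the vinyl member lies 9.9 kcal/mol lower. At B3LYP-D3(BJ)/def2-SVP the acetyl member shows a reaction energy of -71.6 kcal/mol, the vinyl member one of -80.3 kcal/mol: the vinyl member is lower in reaction energy by 8.7 kcal/mol. The difference, the vinyl member's reaction energy less the acetyl member's, is itself a reaction energy: that of a formal exchange, the vinyl member's reaction run forwards and the acetyl member's run backwards. Between B3LYP/def2-SVP and B3LYP-D3(BJ)/def2-SVP the shifts in reaction energy are -9.3 kcal/mol for the acetyl member, -8.1 kcal/mol for the vinyl member; the difference between the two changes by 1.2 kcal/mol, from -9.9 kcal/mol to -8.7 kcal/mol. Within the class (545 counted pairs from 374 reactions), the median sizes are 7.2 kcal/mol for the shift of a reaction energy and 0.6 kcal/mol for the change of a difference; in eight pairs out of ten the change stays at 1.1 kcal/mol or less; ranking is possible at B3LYP/def2-SVP for 483 pairs: at B3LYP-D3(BJ)/def2-SVP the ranking comes out the same in 462, opposite in none, too close to call in 21; that count includes this pair. If a further pair from the class is to be judged, the difference at B3LYP/def2-SVP serves as the estimate at B3LYP-D3(BJ)/def2-SVP, to within 1.1 kcal/mol eight times out of ten; the ranking is kept in 462 of 483 ranked pairs; one reaction energy alone shifts by 7.2 kcal/mol in the median, at least double the 0.6 kcal/mol of a difference; the accuracy of either level is not what these counts test. Held against that rule, this pair's difference changes by 1.2 kcal/mol, outside the rule's 1.1 kcal/mol; and the vinyl member keeps the lower reaction energy from B3LYP/def2-SVP to B3LYP-D3(BJ)/def2-SVP.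

How often such an estimate holds was counted on some computed cases of the class; for further cases it may hold less often.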